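The drawing comes first: `CC(C)Oc1c[cH:8][cH:7][cH:11][c:3]1[O:6][CH2:5][CH:2]=[CH2:4]>>CC(C)OC1=C[CH:8]=[CH:7][C@@H:11]([CH2:4][CH:2]=[CH2:5])[C:3]1=[O:6]`. The forecaster thought first of the benzene ring, which would have to give way to a dienone during the step. As drawn, from left to right, this step is a Claisen-type [3,3]-sigmatropic rearrangement of an allyl vinyl or allyl aryl ether, sulfide or amine.

The structures show what has to happen. The allyl chain hangs on O6, and O6 sits on the ring carbon C3. C11 is the neighbour of C3 that carries a hydrogen, and the isopropoxy group stands on the other neighbour of C3. The bond C11-C4 forms and O6-C5 breaks. C3-O6 rises to a double bond, C11-C3 drops to a single bond, C5-C2 rises to a double bond and C2-C4 drops to a single bond. The atoms C4, C2, C5, O6, C3 and C11 make a ring of six at the transition state, in the boat shape.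

The forecaster reasoned that losing the benzene ring would make this step harder than a purely aliphatic shift. It argued that nothing around the molecule would ease the loosening carbon-oxygen bond. The forecaster expected the isopropoxy group to ease the barrier a little by supporting the carbonyl taking shape at C3. The boat shape should cost somewhat more than a chair. The forecaster weighed these points and concluded with one figure for the barrier.

The forecaster then pictured a loose, somewhat dissociative transition state. It expected the breaking carbon-oxygen bond to be stretched well past a normal single bond. The forming carbon-carbon bond should be still long at that point, and the boat should be slightly looser than a chair. The forecaster judged both bonds to stand about midway, and it called the transition state central.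

Now to the numbers, and a word on what they mean: what follows is electronic energy at ωB97M-V/def2-TZVP on geometries from B3LYP-D3(BJ)/def2-SVP in the gas phase wherever nothing else is named, with each barrier counted from the reactant at its lowest located minimum. For the climb itself, the calculation has a barrier of 43.7 kcal/mol in electronic energy above the reactant at its lowest located minimum at ωB97M-V/def2-TZVP//B3LYP-D3(BJ)/def2-SVP in the gas phase. The blind forecast of 36.0 kcal/mol for the barrier in electronic energy above the reactant at its lowest located minimum at ωB97M-V/def2-TZVP//B3LYP-D3(BJ)/def2-SVP in the gas phase lies 7.7 kcal/mol under the calculated value. Comparing the two sides of the step, the calculation arrives at a reaction energy in electronic energy between the separate, relaxed molecules of the two sides at ωB97M-V/def2-TZVP//B3LYP-D3(BJ)/def2-SVP in the gas phase that comes to 7.3 kcal/mol.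

Next, the geometry. Take the forming bond: the path closes with C11-C4 at 1.56 Å at the product end of the path, and the optimised saddle point has C11-C4 at 2.32 Å at the transition state. The forecast of 2.30 Å for C11-C4 is 0.02 Å shorter than the calculated value and counts as a hit. Now the breaking bond: the ether starts with O6-C5 at 1.42 Å at the reactant end of the path, and the saddle point has O6-C5 at 2.21 Å at the transition state. The forecast of 2.05 Å for O6-C5 is 0.16 Å shorter than the calculated value.

Lengths give one view of the step, and electron counts give another: the bond orders are of Wiberg's kind, in the IAO basis and the charges are IAO charges, at B3LYP-D3(BJ)/def2-SVP. The saddle point has C11-C4 with a bond order of 0.31 at the transition state and O6-C5 with a bond order of 0.25. Inside the ring of six it also has C3-O6 with a bond order of 1.45, C5-C2 with a bond order of 1.52 and C11-C3 with a bond order of 1.18, along with C2-C4 with a bond order of 1.45. In the carbon ring next to C11 sit C11-C7 with a bond order of 1.30 and C7-C8 with a bond order of 1.54. The oxygen of the breaking bond carries a charge of -0.34 e on O6 at the reactant end of the path, and then a charge of -0.46 e on O6 at the transition state. Its carbon partner carries a charge of -0.04 e on C5 at the reactant end of the path, and then a charge of -0.17 e on C5 at the transition state.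

How far has each bond come at the top of the climb? C11-C4 has made 32% of its change in bond order, and O6-C5 has made 74% of its change in bond order. Against the forecaster's guess that both bonds would stand about midway, C11-C4 is short of that point and O6-C5 is past it. Along the path O6-C5 changes before C11-C4, and along the path the bonds change in one stage. On average the two forming and breaking bonds stand at 53% of their change in bond order at the transition state. The blind forecast that the transition state would be central holds: this is a central transition state.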